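The forecaster in this case had the structures, the bonds that change and the question asked, and it had no number of the calculation. The height of the barrier, the lengths at the saddle point and the position of that saddle point along the path all lay outside its view. The step under review is `FC(F)(F)/[CH:3]=[CH:6]/[CH:7]=[CH2:8].CO/[CH:9]=[CH:5]/C#N>>CO[C@@H:9]1[C@H:3](C(F)(F)F)[CH:6]=[CH:7][CH2:8][C@H:5]1C#N`. The step drawn here, read from left to right, is a Diels-Alder reaction. Partner A is `[CH2:8]=[CH:7]/[CH:6]=[CH:3]/C(F)(F)F`, which bears C3, C6, C7 and C8, and partner B is `CO/[CH:9]=[CH:5]/C#N`, which bears C5 and C9.

The drawing itself settles a good deal. C3 carries the trifluoromethyl group, and C8 is the unsubstituted methylene end of the four-carbon chain. C9 carries the methoxy group and C5 the cyano group. C8-C5 and C3-C9 are the two new bonds, and they close a ring of six atoms in the product. C7-C6 rises to a double bond, while C8-C7, C6-C3 and C5-C9 each drop to a single bond. The drawing gives no energies and no distances, and everything beyond this point had to be reasoned.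

The forecaster reasoned that the trifluoromethyl group on C3 would leave partner A mildly electron-poor and blunt its nucleophilicity. It reasoned that the methoxy group on C9 would make C5 the nucleophilic carbon and that the cyano group would make C9 the electrophilic end. The forecaster judged that these two groups of partner B would largely cancel, so that neither normal nor inverse electron demand should dominate. The forecaster concluded that the barrier should be an ordinary one for an uncatalysed reaction of a deactivated diene.

The forming bonds were expected to differ in length. The forecaster reasoned that C3-C9 would be the longer of them, with substituents at each end and an electrophilic C9 facing a diene carbon of weak nucleophilicity. C8-C5 should be the shorter bond, with the bare terminus C8 meeting the donor-activated C5. The forecaster pictured partner A as only partly flattened toward the product, and it concluded that the transition state should sit about midway along the path.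

What follows is confined to what the calculation shows for this one step. The path has a single stage. The energies come next. Here the level is ωB97M-V/def2-TZVP//B3LYP-D3(BJ)/def2-SVP in the gas phase, energies are told in electronic energy and a barrier is measured from the separated molecules, save where something else is named. Between the two ends of the step stands a reaction energy that comes to -40.0 kcal/mol between the separate, relaxed molecules of the two sides, in electronic energy at ωB97M-V/def2-TZVP//B3LYP-D3(BJ)/def2-SVP in the gas phase. Continuum media enter the account of the climb as well: at B3LYP-D3(BJ)/def2-SVP, in electronic energy, the SMD (solvation model based on density) continuum model of toluene in place of the gas phase raises the barrier, counted from the separated molecules, by 1.5 kcal/mol. For the other medium, at B3LYP-D3(BJ)/def2-SVP, in electronic energy, the SMD (solvation model based on density) continuum model of acetonitrile in place of the gas phase raises the barrier, counted from the separated molecules, by 1.8 kcal/mol. Returning to the gas phase and to the height of the climb, one set of structures, the saddle point and the minima on both sides as optimised at B3LYP-D3(BJ)/def2-SVP, gives a barrier in electronic energy above the separated molecules in the gas phase of 15.0 kcal/mol at B3LYP-D3(BJ)/def2-SVP, 25.9 kcal/mol at B3LYP/6-31G(d), 18.9 kcal/mol at M06-2X/6-311+G(d,p), 23.9 kcal/mol at ωB97X-D/def2-TZVP and 21.9 kcal/mol at ωB97M-V/def2-TZVP. The blind forecast of 22.5 kcal/mol for the barrier in electronic energy above the separated molecules at ωB97M-V/def2-TZVP//B3LYP-D3(BJ)/def2-SVP in the gas phase was 0.6 kcal/mol too high, which counts as a hit.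

The geometry of the saddle point is the next question. The optimised structure has C8-C5 measuring 2.15 Å at the transition state. The forecast of 2.14 Å for C8-C5 was 0.01 Å too short, which counts as a hit. The same structure has C3-C9 measuring 2.31 Å. The forecast of 2.38 Å for C3-C9 was 0.07 Å too long, which counts as a hit. In the product these are ordinary ring bonds, with C8-C5 measuring 1.54 Å at the product end of the path and C3-C9 measuring 1.54 Å.

Reaching that geometry has its price in each partner: the electronic distortion energy of partner B at B3LYP-D3(BJ)/def2-SVP in the gas phase, 14.9 kcal/mol, is smaller than that of partner A, 23.0 kcal/mol. Against this stands an electronic interaction energy of -22.9 kcal/mol between the two distorted partners at the transition state at B3LYP-D3(BJ)/def2-SVP in the gas phase. The frontier orbitals of the separate partners add one further comparison: the gap from the HOMO of partner B to the LUMO of partner A at B3LYP-D3(BJ)/def2-SVP, 5.0 eV, is smaller than the gap from the HOMO of partner A to the LUMO of partner B at B3LYP-D3(BJ)/def2-SVP, 6.1 eV. At this level the gaps lean toward inverse electron demand, whereas the forecaster had expected neither kind to dominate.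

The remaining question is where the saddle point stands on the path. For this purpose, charges are IAO charges and bond orders are Wiberg bond orders in the IAO basis, at B3LYP-D3(BJ)/def2-SVP. The new bonds appear with C8-C5 with a bond order of 0.42 at the transition state and C3-C9 with a bond order of 0.32. The chain of partner A has C7-C6 with a bond order of 1.42, C8-C7 with a bond order of 1.44 and C6-C3 with a bond order of 1.44. Partner B has C5-C9 with a bond order of 1.32. Counted against the two ends of the path, C8-C5 has made 43% of its change in bond order, and C3-C9 has made 33% of its change in bond order. On average the two forming bonds stand at 38% of their change in bond order. The blind forecast that the transition state would be central does not hold: the saddle point is early.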